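`C[c:4]1o[c:1](C)[cH:6][cH:7]1.C1CC1[CH:2]=[S:5]`

Methyl groups sit on C1 and C4, the two ring carbons bonded to the oxygen of the furan, and a hydrogen and a cyclopropyl group sit on C2, the thiocarbonyl carbon, in `C[c:4]1o[c:1](C)[cH:6][cH:7]1.C1CC1[CH:2]=[S:5]>>C[C@@:4]12O[C@@:1](C)([CH:6]=[CH:7]1)[S:5][C@@H:2]2C1CC1`. The step drawn here, read from left to right, is a hetero-Diels-Alder reaction of a diene with a thiocarbonyl compound. The diene `C[c:4]1[cH:7][cH:6][c:1](C)o1` reacts through its four-carbon chain C4, C7, C6, C1, with C4-C7 and C6-C1 as its drawn double bonds. The partner `[S:5]=[CH:2]C1CC1` is a thioaldehyde with a C2-S5 double bond. Two bonds form: C4-C2 joins one end of the diene to the thiocarbonyl carbon, and C1-S5 joins the other end to sulfur. C2-S5, C4-C7 and C6-C1 each drop to a single bond, and C7-C6 rises to a double bond. The product `C[C@:4]12[CH:7]=[CH:6][C@:1](C)(O1)[S:5][C@@H:2]2C1CC1` is bicyclic: three bridges now span C1 and C4, namely the ring oxygen, the C7-C6 double bond and the new link through S5 and C2. C1 and C4 are saturated carbons, and C2 now bears C4 and S5 through single bonds. Gas phase, electronic energies, barriers from the separated molecules; the geometries come from B3LYP-D3(BJ)/def2-SVP. This step's numbers are for its exo transition state, which lies above the endo one. At B3LYP-D3(BJ)/def2-SVP this step's barrier is 7.5 kcal/mol, at B3LYP-D3(BJ)/def2-TZVP 11.4 kcal/mol: a move by +3.9 kcal/mol. In its class the 148 steps computed alike have a median move of +3.6 kcal/mol; eight of ten of those steps lie between +2.6 kcal/mol and +4.5 kcal/mol: this step lies inside that span. Take the barrier at B3LYP-D3(BJ)/def2-SVP of a next step computed alike and add the median of its class; the barrier at B3LYP-D3(BJ)/def2-TZVP should lie within 1.0 kcal/mol of that: among the steps counted the allowance covered eight of ten or more. Before anything is added, this step's two barriers stand 3.9 kcal/mol apart; after the median is added the sum, 11.1 kcal/mol, stands 0.3 kcal/mol away, within the allowance. None of the 148 steps counted is this step.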